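`COC(=O)c1cccc([C:10]2=[CH:2][C:8](=[O:9])[C:3](=[O:1])[O:4]2)c1`

Carbon C3 carries the exocyclic oxygen O1 and stands between the ketone carbon C8, which carries O9, and the ring oxygen O4. Next to O4 stands C10, which bears the aryl ring with its ester group and is joined to C2 by a double bond. The reactant holds a five-membered ring. The step as drawn is `COC(=O)c1cccc([C:10]2=[CH:2][C:8](=[O:9])[C:3](=[O:1])[O:4]2)c1>>COC(=O)c1cccc([C:10]([CH:2]=[C:8]=[O:9])=[O:4])c1.[C-:3]#[O+:1]`.

The step drawn here, read from left to right, is a loss of carbon monoxide from a furan-2,3-dione to an alpha-oxoketene.

Which bonds change? O4-C3 and C3-C8 break, so C3 leaves with O1 as carbon monoxide. In the same step O4-C10 rises to a double bond, C8-C2 rises to a double bond and C2-C10 drops to a single bond.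

How high should the climb be? The forecaster reasoned that a carbonyl carbon between two withdrawing neighbours would have weak bonds to both. It expected help from the stable triple bond of the leaving fragment and from the growing conjugation of the ketene with the aryl ketone. Two sigma bonds would still have to break in one step, and the forecaster concluded that the barrier would lie in the range of fragmentations that go on moderate heating.

What about the overall energy? The forecaster reasoned that two sigma bonds would be traded for the extra bond order of carbon monoxide and a ketene. It assumed that a ketene would not be strongly stabilised and that the dione would be an ordinary conjugated system. The fragmentation was expected to be uphill on the electronic surface.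

The level is ωB97M-V/def2-TZVP//B3LYP-D3(BJ)/def2-SVP in the gas phase and the energies are given in electronic energy, unless something else is named; a barrier is counted from the reactant at its lowest located minimum. The calculation finds a barrier in electronic energy above the reactant at its lowest located minimum at ωB97M-V/def2-TZVP//B3LYP-D3(BJ)/def2-SVP in the gas phase that comes to 27.9 kcal/mol. The blind forecast of 32.0 kcal/mol for the barrier in electronic energy above the reactant at its lowest located minimum at ωB97M-V/def2-TZVP//B3LYP-D3(BJ)/def2-SVP in the gas phase was 4.1 kcal/mol too high.

Where does the count begin? The minimum at the reactant end of the path is a starting point of its own, and from there the climb is a barrier in electronic energy above the minimum at the reactant end of the path at ωB97M-V/def2-TZVP//B3LYP-D3(BJ)/def2-SVP in the gas phase that comes to 27.8 kcal/mol.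

What does the level do to the climb? With the saddle point and the minima on both sides kept as optimised at B3LYP-D3(BJ)/def2-SVP, the barrier in electronic energy above the reactant at its lowest located minimum in the gas phase comes to 28.0 kcal/mol at B3LYP-D3(BJ)/def2-SVP, 27.1 kcal/mol at B3LYP-D3(BJ)/6-31G(d), 29.8 kcal/mol at ωB97X-D/def2-TZVP and 27.9 kcal/mol at ωB97M-V/def2-TZVP. Set against the geometry's own level, in electronic energy in the gas phase, the change from B3LYP-D3(BJ)/def2-SVP to B3LYP-D3(BJ)/6-31G(d)//B3LYP-D3(BJ)/def2-SVP moves the barrier, counted from the reactant at its lowest located minimum, by 0.9 kcal/mol, which counts as about the same. Beside that shift stands another: in electronic energy in the gas phase, the change from B3LYP-D3(BJ)/def2-SVP to ωB97X-D/def2-TZVP//B3LYP-D3(BJ)/def2-SVP raises the barrier, counted from the reactant at its lowest located minimum, by 1.8 kcal/mol.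

Where does the step lead? The path ends with a reaction energy in electronic energy between the minima at the two ends of the path at ωB97M-V/def2-TZVP//B3LYP-D3(BJ)/def2-SVP in the gas phase that comes to 12.0 kcal/mol. The calculation also holds a reaction energy in electronic energy between the minima at the two ends of the path at B3LYP-D3(BJ)/def2-SVP in the gas phase that comes to 18.7 kcal/mol. The two sides show a reaction energy in electronic energy between the separate, relaxed molecules of the two sides at ωB97M-V/def2-TZVP//B3LYP-D3(BJ)/def2-SVP in the gas phase that comes to 13.9 kcal/mol. The blind forecast of 7.0 kcal/mol for the reaction energy in electronic energy between the separate, relaxed molecules of the two sides at ωB97M-V/def2-TZVP//B3LYP-D3(BJ)/def2-SVP in the gas phase was 6.9 kcal/mol too low.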